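One bond forms and three break in `C[O:3][C:9](=[O:8])[CH:6]=[O:7]>>[O+:8]#[C-:9].[O+:7]#[C-:6].C[OH:3]`: O3-H6 forms, while C6-H6, O3-C9 and C9-C6 break. In the reactant `C[O:3][C:9](=[O:8])[CH:6]=[O:7]`, C9 carries O8, the methoxy oxygen O3 and C6, and C6 carries H6 and O7. H6 therefore has to pass from C6 to O3, and the methoxy group leaves with it as `CO`. C6-O7 and C9-O8, drawn double in the reactant, are drawn triple in the two products `[C-]#[O+]` and `[C-]#[O+]`, each of which keeps one of the former carbonyl carbons and its oxygen. One molecule thus gives three.

The step has one saddle point, with a minimum on each side of it. At the saddle point, four of the six named atoms form a ring, and a bond that changes lies outside it. These structures were optimised at B3LYP-D3(BJ)/def2-SVP in the gas phase, and B3LYP/def2-SVP, M06-2X/def2-TZVP and ωB97M-V/def2-TZVP enter as single points on them. How high is the barrier of this step? What does each single-point level make of the same saddle point? And what size has the reaction energy between the two minima?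

What follows is electronic energy at B3LYP-D3(BJ)/def2-SVP in the gas phase wherever nothing else is named, with each barrier counted from the minimum at the reactant end of the path. With the basis set kept, in electronic energy in the gas phase, the change from B3LYP-D3(BJ)/def2-SVP to B3LYP/def2-SVP//B3LYP-D3(BJ)/def2-SVP moves the barrier, counted from the minimum at the reactant end of the path, by 0.0 kcal/mol, which counts as about the same. Turning to another functional and another basis set, in electronic energy in the gas phase, the change from B3LYP-D3(BJ)/def2-SVP to M06-2X/def2-TZVP//B3LYP-D3(BJ)/def2-SVP raises the barrier, counted from the minimum at the reactant end of the path, by 1.3 kcal/mol. With that basis set kept and one further functional, in electronic energy in the gas phase, the change from B3LYP-D3(BJ)/def2-SVP to ωB97M-V/def2-TZVP//B3LYP-D3(BJ)/def2-SVP moves the barrier, counted from the minimum at the reactant end of the path, by 0.1 kcal/mol, which counts as about the same.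

As for the barriers themselves, with the saddle point and the minima on both sides kept as optimised at B3LYP-D3(BJ)/def2-SVP, the barrier in electronic energy above the minimum at the reactant end of the path in the gas phase comes to 69.5 kcal/mol at B3LYP-D3(BJ)/def2-SVP, 69.5 kcal/mol at B3LYP/def2-SVP, 70.8 kcal/mol at M06-2X/def2-TZVP and 69.4 kcal/mol at ωB97M-V/def2-TZVP.

Now the two ends of the path. The level of the optimisation gives a 20.3 kcal/mol reaction energy in electronic energy between the minima at the two ends of the path at B3LYP-D3(BJ)/def2-SVP in the gas phase. The first single point gives a 19.4 kcal/mol reaction energy in electronic energy between the minima at the two ends of the path at B3LYP/def2-SVP//B3LYP-D3(BJ)/def2-SVP in the gas phase. The second gives a 9.4 kcal/mol reaction energy in electronic energy between the minima at the two ends of the path at M06-2X/def2-TZVP//B3LYP-D3(BJ)/def2-SVP in the gas phase. The third gives a 7.7 kcal/mol reaction energy in electronic energy between the minima at the two ends of the path at ωB97M-V/def2-TZVP//B3LYP-D3(BJ)/def2-SVP in the gas phase.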